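`C[O:8][CH:6](N)[C:1](C)(O)[OH:4]`

Bonds among C1, O4, C6 and O8 have to be made and broken in `C[O:8][CH:6](N)[C:1](C)(O)[OH:4]>>C[O:8][C:1](C)(O)[CH:6](N)[OH:4]`. The steps classed with this one are steps that start from one molecule, taken from two public data sets and computed anew; they share one pattern of bonds with it: two carbon-oxygen bonds form and two carbon-oxygen bonds break. Membership goes by the changing bonds and by which of them share an atom, not by what else the molecule bears; the largest member has 9 non-hydrogen atoms.

Which bonds change? C1-O8 forms, C6-O4 forms, C1-O4 breaks and C6-O8 breaks.

What does each carbon carry in the reactant? C1 is joined to C6. C1 carries a methyl group and two hydroxyl groups, one of them the group of O4. C6 carries a hydrogen, an amino group and the methoxy group, whose oxygen is O8.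

And the two oxygens that change partners? O4 bears one hydrogen beside its bond to C1, and O8 bears the methyl group of the methoxy group beside its bond to C6.

What do the reacting atoms form at the saddle point? C1, O4, C6 and O8 form a ring of four atoms there.

What is new in the product? C1 now bears the methoxy group through O8, beside its methyl group and its other hydroxyl group. C6 now bears a hydroxyl group through O4, beside its amino group and its hydrogen.

Measured from the minimum at the reactant end of the path, the two barriers share one level, B3LYP-D3(BJ)/def2-SVP in the gas phase, which also gave geometries and harmonic frequencies; in this class one molecule passes through the saddle point. No vibration is ever at rest; what all of them keep at absolute zero is the zero-point energy, and its change enters the barrier. This step's barrier: 73.4 kcal/mol in electronic energy, 70.0 kcal/mol with zero-point energy; the correction is -3.4 kcal/mol. Over 127 counted steps of the class: a median correction of -3.4 kcal/mol, -4.2 kcal/mol to -2.8 kcal/mol for four in five; this step's correction lies inside that range. A margin of 0.8 kcal/mol around the electronic barrier less 3.4 kcal/mol took in at least four in five of these steps: keep it for a further step. For this step the median correction gives 70.0 kcal/mol, the computed barrier 70.0 kcal/mol: a gap of 0.0 kcal/mol, inside the margin.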